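For the azide `COc1ccc([N:1]=[N+:4]=[N-:8])cc1` and the alkene `C/[CH:7]=[CH:6]\[N+](=O)[O-]`, which of the two orientations of addition has the lower barrier?

As drawn, N1 carries the aryl ring with its para methoxy group, N8 is the terminal nitrogen and N4 stands between them. On the alkene, C6 carries the nitro group, C7 carries the methyl group, and a double bond joins the two carbons. The path named nitro-bearing carbon at terminal nitrogen, `COc1ccc([N:1]=[N+:4]=[N-:8])cc1.C/[CH:7]=[CH:6]\[N+](=O)[O-]>>COc1ccc([N:1]2[N:4]=[N:8][C@H:6]([N+](=O)[O-])[C@@H:7]2C)cc1`, forms N1-C7 and N8-C6. The path named nitro-bearing carbon at substituted nitrogen, `COc1ccc([N:1]=[N+:4]=[N-:8])cc1.C/[CH:7]=[CH:6]\[N+](=O)[O-]>>COc1ccc([N:1]2[N:4]=[N:8][C@@H:7](C)[C@H:6]2[N+](=O)[O-])cc1`, forms N1-C6 and N8-C7. Either product holds a five-membered ring of N1, N4, N8, C6 and C7.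

From the structures the forecaster reasoned that the methoxy group would feed density onto N1, and it reasoned that the nitro group would leave the alkene electron-poor. The forecaster expected N1 to be the nucleophilic end of the azide, and it expected C7 to be the carbon that a nucleophile would attack. The forecaster thought that C6 would stabilise the negative charge through its nitro group. The forecaster reasoned that N1 on C6 would be an electronic mismatch and would put the aryl-bearing nitrogen next to the nitro group. The forecaster judged that the methyl group on C7 would matter less than that mismatch. The forecaster expected that the path with the nitro-bearing carbon at terminal nitrogen would have the lower barrier, and it guessed a definite size for the gap.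

The level is ωB97M-V/def2-TZVP//B3LYP-D3(BJ)/def2-SVP in the gas phase, the energies are given in electronic energy and a barrier is counted from the separated molecules, unless something else is named. On the ordering of the two paths, the blind forecast that the nitro-bearing carbon at terminal nitrogen path would have the lower barrier holds: the barrier in electronic energy above the separated molecules at ωB97M-V/def2-TZVP//B3LYP-D3(BJ)/def2-SVP in the gas phase on the nitro-bearing carbon at substituted nitrogen path, 17.4 kcal/mol, is higher than that on the nitro-bearing carbon at terminal nitrogen path, 16.0 kcal/mol. The blind forecast of 3.0 kcal/mol for the gap by which the nitro-bearing carbon at terminal nitrogen path would lie below the other, both barriers taken in electronic energy above the separated molecules at ωB97M-V/def2-TZVP//B3LYP-D3(BJ)/def2-SVP in the gas phase, came out 1.6 kcal/mol too large, which counts as a hit. In the calculation, the barrier in electronic energy above the separated molecules at ωB97M-V/def2-TZVP//B3LYP-D3(BJ)/def2-SVP in the gas phase of the nitro-bearing carbon at substituted nitrogen path lies 1.4 kcal/mol above that of the nitro-bearing carbon at terminal nitrogen path. At ωB97M-V/def2-TZVP, the nitro-bearing carbon at terminal nitrogen path is favoured over the nitro-bearing carbon at substituted nitrogen path, of the paths computed. Only some of the levels tried name the same winner.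

Next come the new bonds at the two saddle points. By bond order is meant the Wiberg bond order in the IAO basis, by charge the IAO charge, at B3LYP-D3(BJ)/def2-SVP. The transition state is early in both paths. Take the paths one at a time. N1-C7 stands at 39% of its change in bond order at the transition state of the nitro-bearing carbon at terminal nitrogen path, while N8-C6 stands at 34% of its change in bond order. Here N1-C7 and N8-C6 are about equally far along at the transition state of the nitro-bearing carbon at terminal nitrogen path. The other orientation comes next: N1-C6 stands at 29% of its change in bond order at the transition state of the nitro-bearing carbon at substituted nitrogen path, while N8-C7 stands at 46% of its change in bond order. For this pair, at the transition state of the nitro-bearing carbon at substituted nitrogen path, N8-C7 is further along than N1-C6.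

Then the charges on the azide's two bonding atoms. On the aryl-bearing nitrogen, the charge on N1 at the transition state of the nitro-bearing carbon at terminal nitrogen path, -0.18 e, and that at the transition state of the nitro-bearing carbon at substituted nitrogen path, -0.16 e, are about the same. The calculation also assigns N8 with a charge of -0.13 e at the transition state of the nitro-bearing carbon at terminal nitrogen path, beside N8 with a charge of -0.15 e at the transition state of the nitro-bearing carbon at substituted nitrogen path.

For the two products, the reaction energy in electronic energy between the separate, relaxed molecules of the two sides at ωB97M-V/def2-TZVP//B3LYP-D3(BJ)/def2-SVP in the gas phase on the nitro-bearing carbon at terminal nitrogen path, -28.9 kcal/mol, is higher than that on the nitro-bearing carbon at substituted nitrogen path, -33.8 kcal/mol. Last comes the level of the geometry, where the barrier in electronic energy above the separated molecules at B3LYP-D3(BJ)/def2-SVP in the gas phase on the nitro-bearing carbon at terminal nitrogen path, 11.1 kcal/mol, and that on the nitro-bearing carbon at substituted nitrogen path, 10.8 kcal/mol, are about the same.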